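`COC(=O)[CH:4]=[N+:2]=[N-:1].COC[C:9]#[C:6]C>>COC[C:9]1=[C:6](C)[N:1]=[N:2][C@@H:4]1C(=O)OC`

`COC(=O)[CH:4]=[N+:2]=[N-:1].CC[C:9]#[C:6]C>>CC[C:9]1=[C:6](C)[N:1]=[N:2][C@H:4]1C(=O)OC`

Each of the two reactions drawn here, read from left to right, is a 1,3-dipolar cycloaddition of a diazo compound to an alkyne.

In both reactions the diazo partner is the same molecule, methyl diazoacetate, and the same bonds are made. Its carbon C4 carries one hydrogen and the ester group and is joined to N2, with N1 at the terminal end of the diazo unit. The other partner in each case is an internal alkyne whose triple bond runs between C9 and C6, and C6 bears a methyl group in both. Two bonds form, C4-C9 and N1-C6, and no bond breaks. C4-N2 drops to a single bond, and C9-C6 goes from a triple to a double bond. The one group that is changed stands on C9, an atom that gains a bond: in the methoxymethyl member it is a methoxymethyl group, in the ethyl member an ethyl group. Each is attached through a methylene carbon, which carries a methoxy group in the methoxymethyl member and a methyl group in the ethyl member. The products are five-membered rings of C4, N2, N1, C6 and C9, with N1 and N2 joined by a double bond and C4 the one saturated ring atom, still bearing its hydrogen and the ester group.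

The numbers compared are electronic energies in the gas phase; the geometries come from B3LYP-D3(BJ)/def2-SVP for both levels; both members' barriers are counted from the separated molecules; at 1.0 kcal/mol or less a gap counts as too close to call. At B3LYP-D3(BJ)/def2-SVP the calculation gives 15.5 kcal/mol for the methoxymethyl member and 16.9 kcal/mol for the ethyl member; between the two lies a gap of 1.4 kcal/mol, the methoxymethyl member being the lower. At B3LYP-D3(BJ)/def2-TZVP, the methoxymethyl member has a barrier of 18.6 kcal/mol and the ethyl member one of 20.0 kcal/mol; between the two lies a gap of 1.4 kcal/mol, the methoxymethyl member being the lower. With the change of level the methoxymethyl member's barrier moves by +3.1 kcal/mol and the ethyl member's by +3.1 kcal/mol: taken as the ethyl member's barrier less the methoxymethyl member's, the gap is +1.4 kcal/mol before the change and after, the same to the tenth. Across 560 counted pairs of 484 reactions in this class, a gap moves by 0.4 kcal/mol in the median where a barrier moves by 2.5 kcal/mol (sizes alone), and by 1.0 kcal/mol or less in eight pairs of ten; the order that is called at B3LYP-D3(BJ)/def2-SVP, in 403 pairs, stands at B3LYP-D3(BJ)/def2-TZVP in 353, is turned round in 1 and is too close to call in 49; this pair is one of those counted. As for a further pair of this class, take the gap at B3LYP-D3(BJ)/def2-SVP as the estimate of the gap at B3LYP-D3(BJ)/def2-TZVP, usually to within 1.0 kcal/mol; a single barrier is another matter: its median move, 2.5 kcal/mol, is at least twice the gap's, 0.4 kcal/mol; these numbers leave aside how near either level comes to the truth. This pair's gap moves by 0.0 kcal/mol, within the allowance of 1.0 kcal/mol; the order of the two holds, with the methoxymethyl member the lower at B3LYP-D3(BJ)/def2-SVP as at B3LYP-D3(BJ)/def2-TZVP.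

How often such an estimate holds was counted on some computed cases of the class; for further cases it may hold less often.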